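Two molecules, one new ring. The diene is `Cl/[CH:5]=[CH:9]/[CH:2]=[CH2:7]` and the dienophile is `O=C1OCC[C:3]1=[CH2:1]`. I read the ends of each. On the diene, C7 is the methylene end and C5 carries the chlorine. On the dienophile, C1 is the methylene end and C3 is the ring carbon next to the carbonyl group.

Two pairings are open to me. In the meta pairing, C7-C3 and C5-C1 form, as drawn in `Cl/[CH:5]=[CH:9]/[CH:2]=[CH2:7].O=C1OCC[C:3]1=[CH2:1]>>O=C1OCC[C@:3]12[CH2:7][CH:2]=[CH:9][C@H:5](Cl)[CH2:1]2`. In the ortho pairing, C7-C1 and C5-C3 form, as drawn in `Cl/[CH:5]=[CH:9]/[CH:2]=[CH2:7].O=C1OCC[C:3]1=[CH2:1]>>O=C1OCC[C@@:3]12[C@H:5](Cl)[CH:9]=[CH:2][CH2:7][CH2:1]2`. I compare the drawn products. In the ortho products, C5 is bonded directly to C3. In the meta products, C1 stands between them. Either way, C3 ends up in two rings: the five-membered ring of the dienophile and the new six-membered ring.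

Each pairing then comes in two shapes. In endo, the carbonyl group next to C3 points towards the diene's two inner carbons, C2 and C9. In exo, it points away from them. The exo meta product, `O=C1OCC[C@@:3]12[CH2:7][CH:2]=[CH:9][C@H:5](Cl)[CH2:1]2`, has the bonds of the endo meta product, `O=C1OCC[C@:3]12[CH2:7][CH:2]=[CH:9][C@H:5](Cl)[CH2:1]2`, and differs in the drawn configuration at C3. The exo ortho product, `O=C1OCC[C@:3]12[CH2:1][CH2:7][CH:2]=[CH:9][C@H:5]2Cl`, and the endo ortho product, `O=C1OCC[C@:3]12[CH2:1][CH2:7][CH:2]=[CH:9][C@@H:5]2Cl`, differ at C5. That makes four paths: endo meta, exo ortho, exo meta, endo ortho.

I write down the common changes. The reacting atoms form a ring of six atoms. C2-C9 rises to a double bond. C7-C2 and C9-C5 drop to single bonds. C3-C1 drops to a single bond too.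

Now the open questions. Which barrier goes with which path? Do the two new bonds of a path keep pace with each other? I fix my terms: charges are IAO charges and bond orders are Wiberg bond orders in the IAO basis, at B3LYP-D3(BJ)/def2-SVP.

How far have the new bonds come at each saddle point? I start with endo meta, where C7-C3 and C5-C1 are the new bonds. Here the two forming bonds have made 35% of their change in bond order on average at the transition state of the endo meta path. Exo ortho has C7-C1 and C5-C3 as its new bonds. Here the two forming bonds have made 35% of their change in bond order on average at the transition state of the exo ortho path. Exo meta shares the new bonds of endo meta. Here the two forming bonds have made 35% of their change in bond order on average at the transition state of the exo meta path. Endo ortho shares those of exo ortho. Here the two forming bonds have made 35% of their change in bond order on average at the transition state of the endo ortho path. Where do these saddle points stand on the path? In the calculation, the transition state is early in all four paths.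

Now the heights. I settle the convention: here the level is ωB97M-V/def2-TZVP//B3LYP-D3(BJ)/def2-SVP in the gas phase, energies are told in electronic energy and a barrier is measured from the separated molecules, save where something else is named. The calculation gives a barrier on the endo meta path of 18.6 kcal/mol in electronic energy above the separated molecules at ωB97M-V/def2-TZVP//B3LYP-D3(BJ)/def2-SVP in the gas phase. Next comes a barrier on the exo ortho path of 17.1 kcal/mol in electronic energy above the separated molecules at ωB97M-V/def2-TZVP//B3LYP-D3(BJ)/def2-SVP in the gas phase. Then I note a barrier on the exo meta path of 17.7 kcal/mol in electronic energy above the separated molecules at ωB97M-V/def2-TZVP//B3LYP-D3(BJ)/def2-SVP in the gas phase. The fourth entry is a barrier on the endo ortho path of 18.1 kcal/mol in electronic energy above the separated molecules at ωB97M-V/def2-TZVP//B3LYP-D3(BJ)/def2-SVP in the gas phase.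

I set the pairs side by side and start with the two exo paths. For these, the barrier in electronic energy above the separated molecules at ωB97M-V/def2-TZVP//B3LYP-D3(BJ)/def2-SVP in the gas phase of the exo meta path and that of the exo ortho path lie 0.6 kcal/mol apart, which counts as about the same. I commit to that: the exo ortho path and the exo meta path lie too close to name a winner. Now the two meta paths: the barrier in electronic energy above the separated molecules at ωB97M-V/def2-TZVP//B3LYP-D3(BJ)/def2-SVP in the gas phase on the exo meta path, 17.7 kcal/mol, and that on the endo meta path, 18.6 kcal/mol, are about the same. Now the two paths with the endo shape: the barrier in electronic energy above the separated molecules at ωB97M-V/def2-TZVP//B3LYP-D3(BJ)/def2-SVP in the gas phase on the endo meta path, 18.6 kcal/mol, and that on the endo ortho path, 18.1 kcal/mol, are about the same. Across the series I have a range of 1.5 kcal/mol between the lowest and the highest value of the barrier in electronic energy above the separated molecules at ωB97M-V/def2-TZVP//B3LYP-D3(BJ)/def2-SVP in the gas phase in the series.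

What differs at the saddle points themselves? I look at the carbon that carries the chlorine. The calculation shows this, in rising order of the charge on C5 at the transition state: the endo ortho path, -0.14 e, and the exo ortho path, -0.14 e, about the same; the endo meta path, -0.11 e, and the exo meta path, -0.11 e, about the same. How even are the two new bonds? Here the answer comes as a single figure for each path, in rising order of the synchronicity at the transition state: the endo ortho path, 0.67, and the exo ortho path, 0.69, about the same; the endo meta path, 0.81, and the exo meta path, 0.82, about the same. On the ortho paths, which new bond has come further? I take them one at a time. C7-C1 is further along than C5-C3 at the transition state of the exo ortho path. C7-C1 is further along than C5-C3 at the transition state of the endo ortho path.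

One question remains: what is the energy of each whole reaction? I close the four paths with it, in rising order of the reaction energy in electronic energy between the separate, relaxed molecules of the two sides at ωB97M-V/def2-TZVP//B3LYP-D3(BJ)/def2-SVP in the gas phase: the exo meta path, -49.1 kcal/mol, and the exo ortho path, -48.7 kcal/mol, and the endo meta path, -48.2 kcal/mol, about the same; the endo ortho path, -46.2 kcal/mol.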